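The bonds to be made in `[N-:9]=[N+:3]=[O:4].C[Si](C)(C)[C:2]#[CH:7]>>C[Si](C)(C)[c:2]1[o:4][n:3][n:9][cH:7]1` are O4-C2 and N9-C7. As drawn, from left to right, this step is a 1,3-dipolar cycloaddition of nitrous oxide to an alkyne. O4 is the terminal oxygen of `[N-:9]=[N+:3]=[O:4]` and N9 is its terminal nitrogen, while C2 is the alkyne carbon that carries the trimethylsilyl group in `[CH:7]#[C:2][Si](C)(C)C` and C7 is the alkyne carbon that carries hydrogen. No bond is drawn as broken: O4-N3, N3-N9 and C2-C7 remain as links in the drawn product, whose ring of five atoms also holds the two new bonds.

The saddle point, where the five reacting atoms form a ring, and the minima on both sides were optimised at B3LYP-D3(BJ)/def2-SVP. Each other level named here is a single point on those structures. How high is the barrier of this step, and how far does the number differ from one level to another? What does the reaction energy come to at each of them? The level is B3LYP-D3(BJ)/def2-SVP in the gas phase, the energies are given in electronic energy and a barrier is counted from the separated molecules, unless something else is named.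

The optimised structures themselves yield a barrier of 20.6 kcal/mol at B3LYP-D3(BJ)/def2-SVP in the gas phase, in electronic energy, above the separated molecules. Two of the single points keep the basis set of the optimisation, and the third brings both a different functional and a different basis set. The first single point comes to a barrier of 25.2 kcal/mol at B3LYP/def2-SVP//B3LYP-D3(BJ)/def2-SVP in the gas phase, in electronic energy, above the separated molecules. The second, on the same saddle point, comes to a barrier of 21.0 kcal/mol at PBE0-D3(BJ)/def2-SVP//B3LYP-D3(BJ)/def2-SVP in the gas phase, in electronic energy, above the separated molecules. The third, with its different basis set, stands at a barrier of 26.9 kcal/mol at ωB97X-D/6-311+G(d,p)//B3LYP-D3(BJ)/def2-SVP in the gas phase, in electronic energy, above the separated molecules.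

Now the two ends of the step, `[N-]=[N+]=O` with `C#C[Si](C)(C)C` on one side and `C[Si](C)(C)c1cnno1` on the other. The optimised minima yield a reaction energy of -40.8 kcal/mol at B3LYP-D3(BJ)/def2-SVP in the gas phase, in electronic energy, between the separate, relaxed molecules of the two sides. The first single point on those minima comes to a reaction energy of -36.6 kcal/mol at B3LYP/def2-SVP//B3LYP-D3(BJ)/def2-SVP in the gas phase, in electronic energy, between the separate, relaxed molecules of the two sides. The second comes to a reaction energy of -46.7 kcal/mol at PBE0-D3(BJ)/def2-SVP//B3LYP-D3(BJ)/def2-SVP in the gas phase, in electronic energy, between the separate, relaxed molecules of the two sides. The third stands at a reaction energy of -40.2 kcal/mol at ωB97X-D/6-311+G(d,p)//B3LYP-D3(BJ)/def2-SVP in the gas phase, in electronic energy, between the separate, relaxed molecules of the two sides.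

What separates each single-point barrier from the value at the level of the optimisation? The three answers come in the same order as the barriers. For the first single point, with B3LYP-D3(BJ)/def2-SVP as the reference, B3LYP/def2-SVP//B3LYP-D3(BJ)/def2-SVP gives a barrier, counted from the separated molecules, that is 4.6 kcal/mol higher, in electronic energy in the gas phase. For the second, with B3LYP-D3(BJ)/def2-SVP as the reference, PBE0-D3(BJ)/def2-SVP//B3LYP-D3(BJ)/def2-SVP moves the barrier, counted from the separated molecules, by no more than 0.4 kcal/mol, in electronic energy in the gas phase: the two values count as about the same. For the third, with B3LYP-D3(BJ)/def2-SVP as the reference, ωB97X-D/6-311+G(d,p)//B3LYP-D3(BJ)/def2-SVP gives a barrier, counted from the separated molecules, that is 6.3 kcal/mol higher, in electronic energy in the gas phase.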